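`O=C1CC[N+:7](=[CH2:2])[N-:8]1.C/[CH:4]=[CH:9]\[N+](=O)[O-]>>C[C@H:4]1[CH2:2][N:7]2CCC(=O)[N:8]2[C@H:9]1[N+](=O)[O-]`

`O=C1CC[N+:7](=[CH2:2])[N-:8]1.C/[CH:4]=[CH:9]\C=O>>C[C@@H:4]1[CH2:2][N:7]2CCC(=O)[N:8]2[C@@H:9]1C=O`

Each of the two reactions drawn here, read from left to right, is a 1,3-dipolar cycloaddition of an azomethine imine to an alkene.

The single change between the two structures is the group on C9: the nitro member carries a nitro group there, the formyl member a formyl group. Everything else in the starting materials is shared. The azomethine imine is the same molecule in both reactions, a five-membered ring of two nitrogens and three carbons, one of those carbons being a carbonyl carbon. N7 bears the positive charge and is joined by a double bond to a methylene end, C2. N8 bears the negative charge and is bonded to the carbonyl carbon. In the alkene partner, C4 carries a methyl group and is double-bonded to C9. Two bonds form in each reaction: C2-C4 and N8-C9. No bond breaks outright; C2-N7 drops to a single bond, and C4-C9 drops to a single bond. The varied group sits directly on a reacting atom, as C9 gains the new bond to N8. Each product holds two five-membered rings sharing the nitrogen-nitrogen bond. The new ring runs N7, C2, C4, C9, N8, and both nitrogens are neutral in it. The methyl group stays on C4, and the nitro or formyl group stays on C9.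

One set of geometries, from B3LYP-D3(BJ)/def2-SVP, serves both kinds of energy, and the harmonic frequencies come from there too; every barrier below is computed at B3LYP-D3(BJ)/def2-SVP in the gas phase; for either member a barrier is the height above the separated molecules; a gap is called only where it is larger than 1.0 kcal/mol; zero-point-corrected means that the zero-point energy of the harmonic vibrations is added to the electronic energy. The members are compared by their exo transition states, and the endo ones are left out.

In electronic energy, the nitro member has a barrier of 4.1 kcal/mol and the formyl member one of 2.6 kcal/mol; the gap is 1.5 kcal/mol, and the lower barrier is the formyl member's.

In the zero-point-corrected energy the calculation gives 5.7 kcal/mol for the nitro member and 4.4 kcal/mol for the formyl member; the formyl member's is the lower by 1.3 kcal/mol.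

The nitro member's barrier moves by +1.6 kcal/mol from electronic energy to the zero-point-corrected energy, the formyl member's by +1.8 kcal/mol; with its sign, as the formyl member's barrier less the nitro member's, the gap reads -1.5 kcal/mol and then -1.3 kcal/mol: a move of 0.2 kcal/mol.

Across 105 counted pairs of 134 reactions in this class, by size, the median move is 1.6 kcal/mol for a barrier and 0.2 kcal/mol for a gap, and eight gaps of ten move by 0.5 kcal/mol or less; where the gap is called in electronic energy, in 79 pairs, the order holds in the zero-point-corrected energy in 79, turns in none and is too close to call in none; this pair is among those counted.

If a further pair of this class is in question, take the gap in electronic energy as the estimate of the gap in the zero-point-corrected energy, usually to within 0.5 kcal/mol; a barrier by itself moves by 1.6 kcal/mol in the median, at least twice as far as a gap (0.2 kcal/mol); none of these numbers says how accurate the harmonic treatment is.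

The gap of this pair moves by 0.2 kcal/mol, which lies within the 0.5 kcal/mol that covers eight cases of ten; the formyl member has the lower barrier in electronic energy and in the zero-point-corrected energy alike: the order holds.

How often such an estimate holds was counted on some computed cases of the class; for further cases it may hold less often.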